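Question: for the step `CO[C:6]1=[CH:5][C@H:2]2[C:11](=O)[O:7][C@@H:3]1[C:1](C)=[C:8]2C(F)(F)F>>CO[c:6]1[cH:5][cH:2][c:8](C(F)(F)F)[c:1](C)[cH:3]1.O=[C:11]=[O:7]`, how high is the barrier, how long are the two breaking bonds at the transition state, and where along the path does that transition state lie?

The forecaster reasoned at first sight that the bridging lactone would leave as carbon dioxide while the six-membered carbocycle would become a benzene ring. The step drawn here, read from left to right, is a retro-Diels-Alder loss of carbon dioxide from the bicyclic adduct of a 2-pyrone and an alkyne.

The drawing gives the atoms of the answer. C2 and C3 are the bridgeheads of the reactant. The lactone bridge runs from C2 through C11 and O7 to C3. One carbon bridge runs through C5 and C6, with the methoxy group on C6. The other runs through C8 and C1, with the trifluoromethyl group on C8 and the methyl group on C1. C5-C6 and C8-C1 are drawn as double bonds. Two bonds break, C2-C11 and C3-O7, and carbon dioxide carries off C11 and O7.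

The forecaster reasoned that the new benzene ring and the release of a very stable small molecule would make the step strongly exergonic. It concluded that the transition state should be early. Breaking C3-O7 would leave positive character at C3, and the forecaster mistakenly expected the methoxy group on C6 to delocalize it, though such a charge spreads to C5 and C8 and not to C6, the middle carbon of an allyl unit. Breaking C2-C11 would leave negative character at C2, and the forecaster mistakenly expected the trifluoromethyl group to stabilize it through the alkene of C8 and C1, though from C8, the middle carbon of that allyl unit, the group stabilizes it only inductively. The forecaster concluded that both polarizations pointed the same way, so C3-O7 should be the longer of the two bonds at the transition state and C2-C11 should be stretched less. The forecaster reasoned that the developing benzene ring and the push-pull substitution would bring the barrier below that of a plain all-carbon bicycle.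

Now the calculation. The level is ωB97M-V/def2-TZVP//B3LYP-D3(BJ)/def2-SVP in the gas phase and the energies are given in free energy (low modes after Grimme, 1 atm), unless something else is named; a barrier is counted from the reactant at its lowest located minimum. Over the whole step the calculation finds a -56.1 kcal/mol reaction energy in free energy (low modes after Grimme, 1 atm) between the separate, relaxed molecules of the two sides at ωB97M-V/def2-TZVP//B3LYP-D3(BJ)/def2-SVP in the gas phase. For the climb to the transition state, on the geometries optimised at B3LYP-D3(BJ)/def2-SVP, the saddle point's and those of the minima on both sides, the barrier in free energy (low modes after Grimme, 1 atm) above the reactant at its lowest located minimum in the gas phase comes to 16.9 kcal/mol at B3LYP-D3(BJ)/def2-SVP, 22.4 kcal/mol at M06-2X/6-311+G(d,p), 23.2 kcal/mol at M06-2X/6-31G(d), 22.6 kcal/mol at M06-2X/def2-TZVP and 22.3 kcal/mol at ωB97M-V/def2-TZVP. The blind forecast of 24.0 kcal/mol for the barrier in free energy (low modes after Grimme, 1 atm) above the reactant at its lowest located minimum at ωB97M-V/def2-TZVP//B3LYP-D3(BJ)/def2-SVP in the gas phase was 1.7 kcal/mol too high, which counts as a hit.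

The saddle point itself has a single imaginary frequency of 610i cm-1, and the path runs in one stage.

Turn to the carbon-carbon bond that breaks. The optimised reactant has a C2-C11 distance of 1.54 Å at the reactant end of the path, and the saddle point has a C2-C11 distance of 1.75 Å at the transition state. The forecast of 2.05 Å for C2-C11 was 0.30 Å too long.

The carbon-oxygen bond that breaks is the other length asked for. Here the calculation has a C3-O7 distance of 1.45 Å at the reactant end of the path and a C3-O7 distance of 1.94 Å at the transition state. The forecast of 2.25 Å for C3-O7 was 0.31 Å too long.

How far the bonds have come is the last question. The bond orders are of Wiberg's kind, in the IAO basis and the charges are IAO charges, at B3LYP-D3(BJ)/def2-SVP. The bond order of C3-O7 at the transition state, 0.45, is smaller than that of C2-C11, 0.65. In the ring, the two drawn double bonds stand at a bond order of 1.59 for C5-C6 at the transition state and a bond order of 1.61 for C8-C1, and the departing unit has a bond order of 1.40 for O7-C11. C2-C11 has covered 29% of the way to its product bond order, and C3-O7 has covered 51% of the way to its product bond order. The two breaking bonds have made 40% of their change in bond order on average. As to where the transition state lies on the path, the blind forecast that the transition state would be early does not hold: the transition state is central.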